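Let us put the step on the board: `n1c(NC[C@@H]2CCCN(C)C2)c(F)cnc1Nc1cccc(c1)-n1nc[c:3](c1)[Cl:4].[n-:5]1cccc1>>c1c(F)c(nc(n1)Nc1cc(-n2nc[c:3](c2)-[n:5]2cccc2)ccc1)NC[C@@H]1CCCN(C1)C.[Cl-:4]`. We look at what surrounds the reacting atoms. The substrate carries a five-membered ring with two adjacent nitrogens. C3 belongs to that ring and bears Cl4, and each of its two ring neighbours is a carbon with one hydrogen. One ring nitrogen carries a benzene ring, and an amine nitrogen joins that benzene ring to a pyrimidine with a fluorine on it. The pyrrolide is a five-membered ring with one nitrogen and a formal negative charge. N5 is that nitrogen, with two ring carbons as its neighbours. C3-N5 forms and C3-Cl4 breaks. The step is an attack of an anionic nucleophile on a halogen-bearing aromatic carbon.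

Which number do we mean when we say the barrier? In which kind of energy do we quote it, and from which zero? From here on, values are gas-phase electronic energy, counted from the isolated molecules, except where stated. Both energies and geometries stem from OrbMol v2, which is a neural network potential. On that footing the saddle point shows a 6.9 kcal/mol barrier, in electronic energy, above the separated molecules. The path began from a single initial conformer.

Now we change the kind of energy. The treatment of low modes after Grimme gives each vibration an entropy between that of a harmonic oscillator and that of a free rotor, closer to the rotor the softer the vibration, while zero-point energy and enthalpy stay harmonic. The same saddle point now shows a 20.4 kcal/mol barrier, in free energy (298 K and 1 atm, Grimme's treatment of low modes), above the isolated molecules. In free energy, the barrier counted from the separated molecules stands 13.5 kcal/mol above its value in electronic energy.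

Where else can we put the zero? Our two partners offer a second one, the minimum in which the substrate and the pyrrolide lie together. The saddle point then shows a 37.9 kcal/mol barrier, in electronic energy, above the complex of both partners. The electronic barrier is 31.0 kcal/mol higher from the two partners' complex than from the isolated molecules. In free energy we read a 36.8 kcal/mol barrier, in free energy, above the complex of the two partners.

Where does the step lead? In the products C3 carries the pyrrole nitrogen N5, and Cl4 is a chloride anion. This step has a -26.5 kcal/mol reaction energy, in electronic energy, from the first minimum to the last, with the products still together as one complex (a count from the complex of the reactants, not from the separate molecules). The potential approximates ωB97M-V with def2-TZVPD. One shift fitted to DFT on like steps lowered the energy of the saddle point by three tenths of a kcal/mol.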